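`O=[c:4]1[o:1][c:9](-c2ccc(Cl)cc2)[n:6][s:3]1>>O=[C:4]=[O:1].Clc1ccc([C:9]#[N+:6][S-:3])cc1`

`O=[c:4]1[o:1][c:9](-c2ccccc2Cl)[n:6][s:3]1>>O=[C:4]=[O:1].Clc1ccccc1[C:9]#[N+:6][S-:3]`

Each of the two reactions drawn here, read from left to right, is a loss of carbon dioxide from a 1,3,4-oxathiazol-2-one to a nitrile sulfide.

Single change between the two structures: where the chlorine stands on the benzene ring. In the 4-chlorophenyl member it is on the ring carbon opposite the one attached to C9; in the 2-chlorophenyl member it is on the ring carbon right next to that attachment point. Note for later: the chlorophenyl group as a whole is bonded directly to C9, an atom that gives up a bond, and the chlorine itself is on no reacting atom. Each reactant is a five-membered ring with a carbonyl group. Going round the ring from the carbonyl carbon: C4, O1, C9, N6, S3, then back to C4. The exocyclic oxygen is on C4. Bonds in both reactions: C9-O1 breaks and S3-C4 breaks, and no bond forms. Those two cuts split the ring into two fragments. One is C4 with its two oxygens, carbon dioxide, where C4-O1 is a double bond as drawn. The other is the nitrile sulfide, with the chlorophenyl group on C9, a triple bond C9-N6, a positive charge on N6 and a negative charge on the terminal S3.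

Both kinds of energy rest on the geometries computed at B3LYP-D3(BJ)/def2-SVP, and the harmonic frequencies are computed there too; all barriers here come from one level, B3LYP-D3(BJ)/def2-SVP, in the gas phase; the zero of both barriers is the reactant at its lowest located minimum; two barriers that lie 1.0 kcal/mol or less apart count as too close to call; a free energy here means 298.15 K and an ideal gas at 1 atm for every molecule.

In electronic energy one finds a barrier of 34.2 kcal/mol for the 4-chlorophenyl member and of 31.0 kcal/mol for the 2-chlorophenyl member, a gap of 3.2 kcal/mol with the 2-chlorophenyl member as the lower.

The 4-chlorophenyl member comes to a barrier of 30.9 kcal/mol in free energy, the 2-chlorophenyl member to one of 27.5 kcal/mol: the 2-chlorophenyl member has the lower barrier, by 3.4 kcal/mol.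

With the change of the kind of energy the 4-chlorophenyl member's barrier moves by -3.3 kcal/mol and the 2-chlorophenyl member's by -3.5 kcal/mol; the 2-chlorophenyl member's barrier less the 4-chlorophenyl member's makes a gap of -3.2 kcal/mol before the change and of -3.4 kcal/mol after, a move of 0.2 kcal/mol.

Across 189 counted pairs of 157 reactions in this class, the same change of the kind of energy moves a barrier by 3.3 kcal/mol in the median and a pair's gap by 0.2 kcal/mol, sizes without sign; eight of ten gaps move by 0.5 kcal/mol or less; of the 73 pairs whose gap is called in electronic energy, the order in free energy is the same in 64, the reverse in none and too close to call in 9; this pair is one of those counted.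

When a further pair of the class is taken up, carry the gap over from electronic energy to free energy unchanged and allow 0.5 kcal/mol, which covers eight cases of ten; a barrier by itself moves by 3.3 kcal/mol in the median, at least twice as far as a gap (0.2 kcal/mol); these numbers are on the change of the kind of energy alone, not on how true the harmonic treatment is.

This pair's own move of the gap, 0.2 kcal/mol, lies within the 0.5 kcal/mol that covers eight cases of ten; and the order stands: the lower barrier is the 2-chlorophenyl member's in electronic energy and in free energy.

How often such an estimate holds was counted on some computed cases of the class; for further cases it may hold less often.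

Outside that comparison, on the same geometries, the more reliable ωB97M-V/def2-TZVP gives electronic barriers of 42.0 kcal/mol for the 4-chlorophenyl member and 38.3 kcal/mol for the 2-chlorophenyl member.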